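Which bonds have to be made and broken in `CC[C:6](C)=[N+:1]=[N-:5].CC(=O)O[CH:7]=[CH2:9]>>CC[C@@:6]1(C)[N:1]=[N:5][C@H:7](OC(C)=O)[CH2:9]1`?

The step drawn here, read from left to right, is a 1,3-dipolar cycloaddition of a diazo compound to an alkene.

Two bonds form: C6-C9 and N5-C7. C6-N1 drops to a single bond, and C9-C7 drops to a single bond. No atom leaves either molecule.

What are the two molecules? The diazo compound `CC[C:6](C)=[N+:1]=[N-:5]` has the chain C6, N1, N5, with a double bond from C6 to N1 and another from N1 to N5. N1 carries the formal positive charge and the terminal N5 the formal negative charge. C6 carries a methyl group and an ethyl group and has no hydrogen. The alkene `[CH2:9]=[CH:7]OC(C)=O` is vinyl acetate. Its two alkene carbons are C7 and C9: C7 bears one hydrogen and the oxygen of the acetate group, and C9 is the methylene end.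

Which end of one molecule meets which end of the other? As drawn, the terminal nitrogen N5 bonds to C7, the carbon with the acetate oxygen, and C6 bonds to the methylene end C9.

What is new in the product? `CC[C@:6]1(C)[CH2:9][C@@H:7](OC(C)=O)[N:5]=[N:1]1` holds a five-membered ring of C6, N1, N5, C7 and C9, and it has no formal charges. C6 now bears four different groups: methyl, ethyl, N1 and C9. C7 bears the acetate oxygen, a hydrogen, N5 and C9. Both carbons are stereocentres, and the acetate group is carried through unchanged.

Barriers from the separated molecules, in electronic energy, in the gas phase, on geometries optimised at B3LYP-D3(BJ)/def2-SVP. This step's barrier reads 17.9 kcal/mol at B3LYP/def2-SVP and 9.0 kcal/mol at B3LYP-D3(BJ)/def2-SVP, a move by -8.9 kcal/mol. Its class, 633 steps computed alike, has a median of -8.4 kcal/mol for that change, with eight of ten from -10.2 kcal/mol to -6.8 kcal/mol: this step lies inside that span. The barrier at B3LYP/def2-SVP with the class's median added came within 1.8 kcal/mol of the barrier at B3LYP-D3(BJ)/def2-SVP in eight of ten or more of these steps: allow for as much on a next step of the class. For this step too the sum came within the allowance: 9.5 kcal/mol, 0.5 kcal/mol from its barrier at B3LYP-D3(BJ)/def2-SVP.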